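Look with me at the two bridgehead carbons in `COC(=O)[C@H]1[C@H]([N+](=O)[O-])[C@@H:9]2[N:6]=[N:5][C@@:3]1(C)[N:1]=[N:7]2>>COC(=O)[C@H]1[C@H]([N+](=O)[O-])[CH:9]=[N:6][N:5]=[C:3]1C.[N:7]#[N:1]`: C3 carries a methyl group and is bonded to the ring carbon bearing the methyl ester, while C9 carries a hydrogen and is bonded to the ring carbon bearing the nitro group. The step drawn here, read from left to right, is a retro-Diels-Alder loss of dinitrogen from the bicyclic adduct of an azine and an alkene. What does the reactant look like? C3 and C9 are joined by three two-atom bridges: N1 and N7 with a double bond between them, N5 and N6 likewise double-bonded, and the two carbons that bear the ester and the nitro group. Any two of these bridges, with the bridgeheads, close a six-membered ring. Which bonds break? You can read them off the two sides of the arrow: C3-N1 breaks and N7-C9 breaks. What becomes of the bridge of N1 and N7? It leaves as dinitrogen, and N1-N7 rises to a triple bond. And what remains? You are left with a single six-membered ring, in which C3-N5 rises to a double bond, C9-N6 rises to a double bond and N6-N5 drops to a single bond. C3 now bears its methyl group on one carbon-nitrogen double bond, and C9 bears its hydrogen on the other. The geometries come from B3LYP-D3(BJ)/def2-SVP; the barriers, electronic energies in the gas phase, count from the reactant at its lowest located minimum. +3.1 kcal/mol: by so much this step's barrier moves from B3LYP-D3(BJ)/def2-SVP, 8.4 kcal/mol, to ωB97M-V/def2-TZVP, 11.5 kcal/mol. Eight of ten of the 376 steps of its class computed alike show a move between +2.8 kcal/mol and +3.8 kcal/mol, with a median of +3.3 kcal/mol: this step lies inside that span. What carries over to a next step computed alike is the barrier at B3LYP-D3(BJ)/def2-SVP plus the class's median, with an allowance of 0.5 kcal/mol, as an estimate of the barrier at ωB97M-V/def2-TZVP: in the class itself that held for eight of ten or more of the steps. With nothing added this step's barriers at B3LYP-D3(BJ)/def2-SVP and at ωB97M-V/def2-TZVP lie 3.1 kcal/mol apart; once the median is added the distance is 0.2 kcal/mol (the sum: 11.7 kcal/mol): within the allowance. This step is itself among the 376 steps counted.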